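Question: how high is the barrier of the fragmentation `C[C@:7](N)([OH:8])[CH2:4][CH:1]=O>>C[C:7](N)=[CH2:4].O=[CH:1][OH:8]`, and how does the number move when the level of theory is changed?

Answer. The bonds come from the labelled structures. In `C[C@:7](N)([OH:8])[CH2:4][CH:1]=O` the carbon C7 carries a methyl group, an amino group, the hydroxyl oxygen O8 and the methylene carbon C4, and C4 is joined to the aldehyde carbon C1. The products are `C[C:7](N)=[CH2:4]` and `O=[CH:1][OH:8]`. In the second of them O8 sits on C1, so C1-O8 forms. C1 has left the methylene carbon, so C4-C1 breaks. The oxygen has left its old carbon, so C7-O8 breaks. What remains between the two carbons of the amine fragment is drawn double in the product: C7-C4 rises to a double bond. One bond forms and two break. The four atoms C1, C4, C7 and O8 carry all of these changes, and at the saddle point the reacting atoms form a ring of four atoms.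

The saddle point and the minima on both sides of it were optimised at B3LYP-D3(BJ)/def2-SVP in the gas phase; each further level is a single point on those geometries. Three questions are open. How high does the saddle point lie at the level of the geometries? What does each further level make of the same climb? And what is the share of the dispersion term?

A convention is needed for the energies: barriers are counted from the minimum at the reactant end of the path; unless something else is named they are given in electronic energy, in the gas phase, at B3LYP-D3(BJ)/def2-SVP.

Taking the levels by name, with the geometries' own level at the head, on the geometries optimised at B3LYP-D3(BJ)/def2-SVP, the saddle point's and those of the minima on both sides, the barrier in electronic energy above the minimum at the reactant end of the path in the gas phase comes to 40.4 kcal/mol at B3LYP-D3(BJ)/def2-SVP, 40.6 kcal/mol at B3LYP/def2-SVP and 43.8 kcal/mol at ωB97M-V/def2-TZVP.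

The reaction energies are told in the same order. For the geometries' own level the calculation finds a reaction energy of -2.6 kcal/mol in electronic energy between the minima at the two ends of the path at B3LYP-D3(BJ)/def2-SVP in the gas phase. Leaving out the dispersion term gives a reaction energy of -4.1 kcal/mol in electronic energy between the minima at the two ends of the path at B3LYP/def2-SVP//B3LYP-D3(BJ)/def2-SVP in the gas phase. The third level yields a reaction energy of 0.3 kcal/mol in electronic energy between the minima at the two ends of the path at ωB97M-V/def2-TZVP//B3LYP-D3(BJ)/def2-SVP in the gas phase.

Now the shifts of the barrier against the geometries' own level. As for dispersion, at B3LYP-D3(BJ)/def2-SVP, in electronic energy, the D3(BJ) dispersion term moves the barrier, counted from the minimum at the reactant end of the path, by 0.2 kcal/mol, which counts as about the same. For the third level, in electronic energy in the gas phase, the change from B3LYP-D3(BJ)/def2-SVP to ωB97M-V/def2-TZVP//B3LYP-D3(BJ)/def2-SVP raises the barrier, counted from the minimum at the reactant end of the path, by 3.4 kcal/mol.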